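In the alkene `CC(=O)N[CH:6]=[CH2:4]` an acetamido group sits on C6, bonded through its nitrogen, while C4 is a bare methylene end. The other molecule, `C[N+:1](=[CH2:3])[CH2-:5]`, carries C3 and C5 on N1. The reaction `C[N+:1](=[CH2:3])[CH2-:5].CC(=O)N[CH:6]=[CH2:4]>>CC(=O)N[C@H:6]1[CH2:5][N:1](C)[CH2:3][CH2:4]1` links these ends to the alkene carbons: C3-C4 forms, C5-C6 forms, and a five-membered ring closes in the product. C4-C6 drops to a single bond, and C3-N1 drops to a single bond. The second member replaces the acetamido group by a methyl group on C6 and changes nothing else: its alkene is `C=CC`, and its product is `C[C@@H]1CCN(C)C1`. The one change therefore stands directly on an atom that gains a bond.

From these structures the forecaster pictured an electron-rich dipole whose barrier would depend on how well the alkene could accept electron density. The methyl group would be a weak donor and would make the alkene a poorer partner. It would also offer C6 no conjugation. The forecaster mistook the acetamido group, which is a π donor through its nitrogen, for an acceptor: on that view the amide nitrogen should link the alkene to the carbonyl, and that link should lower the empty orbital of the alkene. The nitrogen should also help C6 carry any partial charge. The forecaster expected the acetamido member to have the lower barrier, and it also guessed the size of the gap.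

The level is ωB97M-V/def2-TZVP//B3LYP-D3(BJ)/def2-SVP in the gas phase, the energies are given in electronic energy and a barrier is counted from the separated molecules, unless something else is named. On the order of the two barriers, the blind forecast that the acetamido member would have the lower barrier does not hold: the barrier in electronic energy above the separated molecules at ωB97M-V/def2-TZVP//B3LYP-D3(BJ)/def2-SVP in the gas phase for the methyl member, 0.1 kcal/mol, is lower than that for the acetamido member, 1.4 kcal/mol. The blind forecast of 2.5 kcal/mol for the gap by which the acetamido member would lie below the other, both barriers taken in electronic energy above the separated molecules at ωB97M-V/def2-TZVP//B3LYP-D3(BJ)/def2-SVP in the gas phase, came out 3.8 kcal/mol too large. In the calculation, the barrier in electronic energy above the separated molecules at ωB97M-V/def2-TZVP//B3LYP-D3(BJ)/def2-SVP in the gas phase of the acetamido member lies 1.3 kcal/mol above that of the methyl member.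

Each transition state is exo, with the reacting atoms in a ring of five atoms. The bond orders are of Wiberg's kind, in the IAO basis, at B3LYP-D3(BJ)/def2-SVP. The group stands on C6. The bond to ask about next is C5-C6, and here the share of its change in bond order that C5-C6 has made at the transition state of the methyl member, 20%, and that at the transition state of the acetamido member, 25%, are about the same. At the other alkene carbon, the share of its change in bond order that C3-C4 has made at the transition state of the methyl member, 21%, is smaller than that at the transition state of the acetamido member, 30%. Within the methyl member, at the transition state of the methyl member, C3-C4 and C5-C6 are about equally far along. Both forming bonds can then be read as one figure: the mean share of their change in bond order that the two forming bonds have made at the transition state of the acetamido member, 27%, is larger than that at the transition state of the methyl member, 21%. For the evenness of the change across C3-C4 and C5-C6, the synchronicity at the transition state of the methyl member, 0.98, is larger than that at the transition state of the acetamido member, 0.90. On the position along the path, the transition state is early in both members.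

The step ends in the saturated ring. The methyl member has a reaction energy of -73.4 kcal/mol in electronic energy between the separate, relaxed molecules of the two sides at ωB97M-V/def2-TZVP//B3LYP-D3(BJ)/def2-SVP in the gas phase for the methyl member. The acetamido member has a reaction energy of -72.4 kcal/mol in electronic energy between the separate, relaxed molecules of the two sides at ωB97M-V/def2-TZVP//B3LYP-D3(BJ)/def2-SVP in the gas phase for the acetamido member. One comparison remains, on the energies of the method that supplied the geometries: the barrier in electronic energy above the separated molecules at B3LYP-D3(BJ)/def2-SVP in the gas phase for the methyl member, -2.7 kcal/mol, and that for the acetamido member, -2.0 kcal/mol, are about the same.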